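In the reactant, `C/[N:1]=[C:5](\c1ccc(-c2ccc(F)cc2)cc1)[N:4]=[N+:7]=[N-:9]`, a methyl group sits on N1, while C5 carries an aryl group and the azide group, whose inner atom is N4. The product side shows `C[n:1]1[c:5](-c2ccc(-c3ccc(F)cc3)cc2)[n:4][n:7][n:9]1`, a tetrazole. The step drawn here, read from left to right, is an azide-tetrazole ring closure.

The reactant is an imidoyl azide, with C5 double-bonded to N1 and single-bonded to N4. The azide group runs from N4 through N7 to the terminal atom N9, with a formal positive charge on N7 and a formal negative charge on N9. The aryl group on C5 is a benzene ring that carries, para to C5, a second benzene ring, and this second ring has a fluorine atom para to the link between the two rings. In the reactant N1 has two neighbours, the methyl carbon and C5, and N9 has one, N7. The new bond on the product side is N1-N9, and no bond drawn in the reactant is gone. N1 now has three neighbours and N9 has two. The tetrazole ring has five members: four nitrogen atoms and one carbon atom. Its atoms run in the order N1, C5, N4, N7, N9, which makes the methyl-bearing N1 and the aryl-bearing C5 ring neighbours. With the ring drawn in localised bonds, N1-C5 and N4-N7 drop to single bonds and C5-N4 rises to a double bond. The product carries no formal charges.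

One set of geometries, optimised at B3LYP-D3(BJ)/def2-SVP, serves both levels; all energies are electronic energies in the gas phase; reaction energies are differences between the reactant and the product, each at its lowest located minimum. For this step the calculation gives a reaction energy of -18.1 kcal/mol at B3LYP-D3(BJ)/def2-SVP and of -23.3 kcal/mol at ωB97M-V/def2-TZVP, a shift of -5.2 kcal/mol. Within the class, over 401 counted steps, the shift has its median at -5.7 kcal/mol; -6.2 kcal/mol to -5.1 kcal/mol holds eight of ten; among those counted, this step lies inside that span. For a further step of this class, take 5.7 kcal/mol off the value at B3LYP-D3(BJ)/def2-SVP, and the result estimates its reaction energy at ωB97M-V/def2-TZVP, allowing 0.6 kcal/mol, that span's farthest reach from its median; what the margin covers is the shift's spread among the counted steps, not the error of either level. Worked on this step, -18.1 kcal/mol less 5.7 kcal/mol makes -23.8 kcal/mol; the value computed at ωB97M-V/def2-TZVP is -23.3 kcal/mol, a gap of 0.5 kcal/mol, inside the margin.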